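I begin with the drawing: `CO[C:5]([CH:6]=[CH2:7])=[CH2:9].C/[N:3]=[CH:1]/C1CC1>>CO[C:5]1=[CH:6][CH2:7][N:3](C)[C@@H:1](C2CC2)[CH2:9]1`. A methoxy group sits on C5. C5 is an inner carbon, joined to the methylene end C9 and to C6. C6 carries one hydrogen and leads to the second methylene end, C7. In the other partner, C1 bears a cyclopropyl group and N3 bears a methyl group, and a double bond joins these two atoms.

Now the bonds. C9-C1 forms. C7-N3 forms. C5-C6 rises to a double bond. C9-C5, C6-C7 and C1-N3 each drop to a single bond. At the transition state the reacting atoms form a ring of six atoms, in the exo arrangement. The step drawn here, read from left to right, is a hetero-Diels-Alder reaction of a diene with a heterodienophile.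

Before any number, I set out what a forecaster expected from these structures. The forecaster reasoned that the methoxy group would enrich the diene moderately. The forecaster judged the mild donors methyl and cyclopropyl to leave the carbon-nitrogen double bond unactivated. It expected the barrier to lie above those of activated dienophiles. It also expected the cost of a planar cisoid diene to add to the barrier. For the overall energy, the forecaster reasoned that two new sigma bonds would replace one carbon-nitrogen pi bond and two carbon-carbon pi bonds. It expected a new carbon-carbon pi bond on top of that, and so a strong net gain. The forecaster thought that the relatively strong carbon-nitrogen pi bond would temper this gain slightly.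

Now I need the height of the climb. The setting, unless another is named: electronic energy, ωB97M-V/def2-TZVP//B3LYP-D3(BJ)/def2-SVP, the gas phase, with a barrier measured from the separated molecules. The calculation gives a barrier of 25.8 kcal/mol above the separated molecules, in electronic energy at ωB97M-V/def2-TZVP//B3LYP-D3(BJ)/def2-SVP in the gas phase. The blind forecast of 25.0 kcal/mol for the barrier in electronic energy above the separated molecules at ωB97M-V/def2-TZVP//B3LYP-D3(BJ)/def2-SVP in the gas phase was 0.8 kcal/mol too low, which counts as a hit.

That is one number for one saddle point, so I keep the structures and vary the method. Here one set of structures, the saddle point and the minima on both sides as optimised at B3LYP-D3(BJ)/def2-SVP, gives a barrier in electronic energy above the separated molecules in the gas phase of 19.9 kcal/mol at B3LYP-D3(BJ)/def2-SVP, 24.1 kcal/mol at B3LYP-D3(BJ)/def2-TZVP, 22.4 kcal/mol at ωB97X-D/def2-SVP, 26.1 kcal/mol at ωB97X-D/def2-TZVP and 25.8 kcal/mol at ωB97M-V/def2-TZVP. I take the shifts one at a time. In electronic energy in the gas phase, the change from B3LYP-D3(BJ)/def2-SVP to B3LYP-D3(BJ)/def2-TZVP//B3LYP-D3(BJ)/def2-SVP raises the barrier, counted from the separated molecules, by 4.2 kcal/mol. Next, in electronic energy in the gas phase, the change from B3LYP-D3(BJ)/def2-SVP to ωB97X-D/def2-SVP//B3LYP-D3(BJ)/def2-SVP raises the barrier, counted from the separated molecules, by 2.5 kcal/mol. The third shift completes the set: in electronic energy in the gas phase, the change from B3LYP-D3(BJ)/def2-SVP to ωB97X-D/def2-TZVP//B3LYP-D3(BJ)/def2-SVP raises the barrier, counted from the separated molecules, by 6.2 kcal/mol.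

Two continuum media remain, each with two models. The barrier, counted from the separated molecules, rises by 1.2 kcal/mol on the way from the gas phase into a conductor-like polarizable continuum model of acetonitrile, at B3LYP-D3(BJ)/def2-SVP, in electronic energy. With the second model, the barrier, counted from the separated molecules, moves by 0.3 kcal/mol on the way from the gas phase into the SMD (solvation model based on density) continuum model of acetonitrile, at B3LYP-D3(BJ)/def2-SVP, in electronic energy: the two values count as about the same. The other medium comes next: the barrier, counted from the separated molecules, moves by 0.7 kcal/mol on the way from the gas phase into a conductor-like polarizable continuum model of toluene, at B3LYP-D3(BJ)/def2-SVP, in electronic energy: the two values count as about the same. Its second model closes the round: the barrier, counted from the separated molecules, moves by 0.2 kcal/mol on the way from the gas phase into the SMD (solvation model based on density) continuum model of toluene, at B3LYP-D3(BJ)/def2-SVP, in electronic energy: the two values count as about the same.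

Last, I ask where the step leads. The step has a reaction energy that comes to -18.8 kcal/mol between the minima at the two ends of the path, in electronic energy at B3LYP-D3(BJ)/def2-SVP in the gas phase. It also has a reaction energy that comes to -19.6 kcal/mol between the minima at the two ends of the path, in electronic energy at ωB97M-V/def2-TZVP//B3LYP-D3(BJ)/def2-SVP in the gas phase. It further has a reaction energy that comes to -33.0 kcal/mol between the separate, relaxed molecules of the two sides, in electronic energy at ωB97M-V/def2-TZVP//B3LYP-D3(BJ)/def2-SVP in the gas phase. The blind forecast of -32.0 kcal/mol for the reaction energy in electronic energy between the separate, relaxed molecules of the two sides at ωB97M-V/def2-TZVP//B3LYP-D3(BJ)/def2-SVP in the gas phase was 1.0 kcal/mol too high, which counts as a hit.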